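Let us begin with what the board shows: `C/[N+:9]([O-:4])=[CH:8]/c1ccccc1F` and `FC(F)[C:3]#[CH:6]`. In the nitrone, N9 carries a methyl group and O4, with a formal positive charge on N9 and a formal negative charge on O4. C8 is double-bonded to N9 and carries a hydrogen and a phenyl ring, and that ring has a fluorine beside its point of attachment. In the alkyne, C3 carries the difluoromethyl group, C6 carries a hydrogen, and a triple bond joins the two.

Two new bonds must form, and we can pair the ends in two ways. One way is `C/[N+:9]([O-:4])=[CH:8]/c1ccccc1F.FC(F)[C:3]#[CH:6]>>C[N:9]1[O:4][C:3](C(F)F)=[CH:6][C@H:8]1c1ccccc1F`. Here C8-C6 forms and O4-C3 forms, and we call this the substituted carbon at oxygen path. The other way is `C/[N+:9]([O-:4])=[CH:8]/c1ccccc1F.FC(F)[C:3]#[CH:6]>>C[N:9]1[O:4][CH:6]=[C:3](C(F)F)[C@H:8]1c1ccccc1F`. Here C8-C3 forms and O4-C6 forms, and we call this the substituted carbon at carbon path. On both paths C8-N9 drops to a single bond, and the triple bond between C3 and C6 becomes a double bond. Each product as drawn is a five-membered ring. The difluoromethyl group stands on the ring atom bonded to O4 in one product and on the ring atom bonded to C8 in the other.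

What might one guess from these drawings alone? The forecaster reasoned that the difluoromethyl group would lower the empty orbital of the alkyne and put its larger coefficient on C6. It mistakenly reasoned that the nitrone would carry the largest lobe of its filled orbital on C8, though in a nitrone that lobe lies on the oxygen. On that mistaken premise, matching the large lobes should pair C8 with C6 and leave O4 to bond to C3. The forecaster expected that a bond from C8 to C3 would force the difluoromethyl group toward the fluorophenyl ring. On the other path that ring would face only a hydrogen. The forecaster judged that the substituted carbon at oxygen path would have the lower barrier.

We now agree on the setting, unless another is named: electronic energy, ωB97M-V/def2-TZVP//B3LYP-D3(BJ)/def2-SVP, the gas phase, with a barrier measured from the separated molecules. The blind forecast that the substituted carbon at oxygen path would have the lower barrier does not hold: the barrier in electronic energy above the separated molecules at ωB97M-V/def2-TZVP//B3LYP-D3(BJ)/def2-SVP in the gas phase on the substituted carbon at oxygen path, 11.2 kcal/mol, and that on the substituted carbon at carbon path, 10.7 kcal/mol, are about the same.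

Let us walk to the saddle points, where the reacting atoms form a ring of five atoms on each path. The optimised structure of one path shows lengths of 2.18 Å for C8-C6 and 2.06 Å for O4-C3 at the transition state of the substituted carbon at oxygen path, and its rival shows lengths of 2.24 Å for C8-C3 and 2.01 Å for O4-C6 at the transition state of the substituted carbon at carbon path.

Setting the two barriers side by side, the barrier in electronic energy above the separated molecules at ωB97M-V/def2-TZVP//B3LYP-D3(BJ)/def2-SVP in the gas phase of the substituted carbon at carbon path and that of the substituted carbon at oxygen path lie 0.5 kcal/mol apart, which counts as about the same. The substituted carbon at carbon path and the substituted carbon at oxygen path lie too close to name a winner.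

How far has each new bond come at these saddle points? For our scale, bond orders are Wiberg bond orders in the IAO basis, at B3LYP-D3(BJ)/def2-SVP. C8-C6 has covered 35% of the way to its product bond order at the transition state of the substituted carbon at oxygen path, and O4-C3 has covered 31% of the way to its product bond order. On the rival path, C8-C3 has covered 30% of the way to its product bond order at the transition state of the substituted carbon at carbon path, and O4-C6 has covered 34% of the way to its product bond order. At the transition state of the substituted carbon at carbon path, O4-C6 and C8-C3 are about equally far along. The transition state is early in both paths.

We turn now to the two products, and the reaction energy in electronic energy between the separate, relaxed molecules of the two sides at ωB97M-V/def2-TZVP//B3LYP-D3(BJ)/def2-SVP in the gas phase on the substituted carbon at oxygen path, -50.7 kcal/mol, and that on the substituted carbon at carbon path, -51.3 kcal/mol, are about the same. Finally, we read the barriers again from the geometry calculation: the barrier in electronic energy above the separated molecules at B3LYP-D3(BJ)/def2-SVP in the gas phase on the substituted carbon at carbon path, 6.3 kcal/mol, is lower than that on the substituted carbon at oxygen path, 7.5 kcal/mol.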